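Look at the two molecules with me, and read only what is drawn. In `CC[C:7](C)=[N+:3]=[N-:4]` the carbon C7 bears an ethyl group and a methyl group and is joined to N3, which is joined to the terminal N4; N3 is drawn with a positive formal charge and N4 with a negative one. In `O=C(C(F)(F)F)[CH:8]=[CH2:1]` the methylene end C1 is joined to C8, and C8 sits next to a carbonyl group that carries a trifluoromethyl group. What has to happen to reach `CC[C@:7]1(C)[N:3]=[N:4][C@H:8](C(=O)C(F)(F)F)[CH2:1]1`? C7-C1 forms and N4-C8 forms, and the reacting atoms make a ring of five at the transition state, where the carbonyl group is s-cis to the reacting C1-C8 double bond. C1-C8 drops to a single bond, and so does C7-N3.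

Now the question for today: how high is the barrier, and what do you mean when you say that word? You need a convention before any number, and here it is: barriers are counted from the separated molecules; unless something else is named they are given in electronic energy, in the gas phase, at ωB97M-V/def2-TZVP//B3LYP-D3(BJ)/def2-SVP.

In that convention the saddle point shows a -1.1 kcal/mol barrier in electronic energy above the separated molecules at ωB97M-V/def2-TZVP//B3LYP-D3(BJ)/def2-SVP in the gas phase. What comes with zero-point energy? You get a 0.7 kcal/mol barrier in electronic energy with zero-point energy above the separated molecules at ωB97M-V/def2-TZVP//B3LYP-D3(BJ)/def2-SVP in the gas phase. The next kind is the enthalpy, and there the same saddle point has a -0.2 kcal/mol barrier in enthalpy above the separated molecules at ωB97M-V/def2-TZVP//B3LYP-D3(BJ)/def2-SVP in the gas phase.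

The free energy of activation is the free energy of the transition state minus that of the starting molecules, at a chosen temperature and standard state. For our step the calculation finds a 14.8 kcal/mol barrier in free energy (harmonic, 1 atm) above the separated molecules at ωB97M-V/def2-TZVP//B3LYP-D3(BJ)/def2-SVP in the gas phase. How is the size of that step seen at the geometry's own level? There, going from electronic energy to free energy (harmonic, 1 atm) at B3LYP-D3(BJ)/def2-SVP in the gas phase raises the barrier, counted from the separated molecules, by 15.8 kcal/mol. Treat the low modes in the other way and you read a 15.2 kcal/mol barrier in free energy (low modes after Grimme, 1 atm) above the separated molecules at ωB97M-V/def2-TZVP//B3LYP-D3(BJ)/def2-SVP in the gas phase. Change the standard state as well and you have a 13.3 kcal/mol barrier in free energy (low modes after Grimme, 1 M) above the separated molecules at ωB97M-V/def2-TZVP//B3LYP-D3(BJ)/def2-SVP in the gas phase.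

Next, keep the geometries and change the level. Side by side, the barrier in electronic energy above the separated molecules in the gas phase, always with the saddle point and the minima on both sides as optimised at B3LYP-D3(BJ)/def2-SVP, comes to -5.3 kcal/mol at B3LYP-D3(BJ)/def2-SVP, 3.2 kcal/mol at B3LYP/6-31G(d), -5.9 kcal/mol at B3LYP-D3(BJ)/6-31G(d), -1.9 kcal/mol at ωB97X-D/6-311+G(d,p) and -1.1 kcal/mol at ωB97M-V/def2-TZVP. Against the geometry's own level, going from B3LYP-D3(BJ)/def2-SVP to B3LYP/6-31G(d)//B3LYP-D3(BJ)/def2-SVP, in electronic energy in the gas phase, raises the barrier, counted from the separated molecules, by 8.5 kcal/mol. Likewise, going from B3LYP-D3(BJ)/def2-SVP to B3LYP-D3(BJ)/6-31G(d)//B3LYP-D3(BJ)/def2-SVP, in electronic energy in the gas phase, moves the barrier, counted from the separated molecules, by 0.6 kcal/mol, which counts as about the same. And for the third, going from B3LYP-D3(BJ)/def2-SVP to ωB97X-D/6-311+G(d,p)//B3LYP-D3(BJ)/def2-SVP, in electronic energy in the gas phase, raises the barrier, counted from the separated molecules, by 3.4 kcal/mol.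

What does a continuum around the molecules do? For acetonitrile, going from the gas phase to the SMD (solvation model based on density) continuum model of acetonitrile at B3LYP-D3(BJ)/def2-SVP, in electronic energy, lowers the barrier, counted from the separated molecules, by 1.8 kcal/mol. For toluene, going from the gas phase to the SMD (solvation model based on density) continuum model of toluene at B3LYP-D3(BJ)/def2-SVP, in electronic energy, moves the barrier, counted from the separated molecules, by 0.3 kcal/mol, which counts as about the same.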